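A: The forecaster could see the drawn reaction, `C[C@@:1]1(c2cccc(C#N)c2)[CH2:5][C:4](=O)[O:7]1>>C[C:1](c1cccc(C#N)c1)=[O:7].O=[C:4]=[CH2:5]`, along with the bonds that change, the level and the medium. It saw no energy, no length and no bond order from the calculation.

B: What does the drawing offer?

A: The reactant holds a four-membered ring. Its members are C1, C5, C4 and O7. C1 carries a methyl group and an aryl ring with a cyano group. C5-C1 and O7-C4 break, C5-C4 rises to a double bond and C1-O7 rises to a double bond. The products are `CC(=O)c1cccc(C#N)c1` and `C=C=O`.

B: How did the forecaster tell the two breaking bonds apart?

A: The forecaster reasoned that the methyl group and the aryl ring should support a partial positive charge on C1. It reasoned that the carbonyl at C4 should stabilize enolate-like character on the other fragment. The forecaster judged the break at C5-C1 to be the easier half of the process. It expected C5-C1 to be stretched considerably more than O7-C4 at the saddle point.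

B: And O7-C4 itself?

A: The forecaster thought that O7-C4 should keep partial bonding while the new carbonyl on C1 begins to form.

B: What about the energy of the step?

A: The forecaster argued that losing an ester linkage and making a ketene should outweigh the relief of opening the ring. The forecaster inferred that the step should be markedly unfavorable and that the saddle point should resemble the products. The forecaster concluded that the transition state would be late. The forecaster reasoned from that balance to a figure for the barrier, and it guessed a figure for each of the two lengths.

B: What does the calculation say about the two sides of the reaction?

A: The level is ωB97M-V/def2-TZVP//B3LYP-D3(BJ)/def2-SVP in the gas phase and the energies are given in electronic energy, unless something else is named; a barrier is counted from the reactant at its lowest located minimum. Between the two sides the calculation has a reaction energy of 26.9 kcal/mol in electronic energy between the separate, relaxed molecules of the two sides at ωB97M-V/def2-TZVP//B3LYP-D3(BJ)/def2-SVP in the gas phase.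

B: And the climb to the saddle point?

A: Keeping the structures of the saddle point and of the minima on both sides as B3LYP-D3(BJ)/def2-SVP gave them, the barrier in electronic energy above the reactant at its lowest located minimum in the gas phase is 47.8 kcal/mol at B3LYP-D3(BJ)/def2-SVP, 55.9 kcal/mol at M06-2X/6-31G(d), 53.8 kcal/mol at PBE0-D3(BJ)/def2-SVP, 55.3 kcal/mol at ωB97X-D/def2-TZVP and 54.4 kcal/mol at ωB97M-V/def2-TZVP. The blind forecast of 52.0 kcal/mol for the barrier in electronic energy above the reactant at its lowest located minimum at ωB97M-V/def2-TZVP//B3LYP-D3(BJ)/def2-SVP in the gas phase was 2.4 kcal/mol too low.

B: Now the ring at the saddle point. What has become of C5-C1?

A: The path takes that bond from a C5-C1 distance of 1.55 Å at the reactant end of the path to a C5-C1 distance of 2.41 Å at the transition state. The forecast of 2.30 Å for C5-C1 was 0.11 Å too short, which counts as a hit.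

B: And the other ring bond?

A: There the structures give an O7-C4 distance of 1.37 Å at the reactant end of the path and then an O7-C4 distance of 1.62 Å at the transition state. The forecast of 1.90 Å for O7-C4 was 0.28 Å too long.

B: How far has each bond come in its electrons?

A: By bond order is meant the Wiberg bond order in the IAO basis, by charge the IAO charge, at B3LYP-D3(BJ)/def2-SVP. For the breaking pair the saddle point carries a C5-C1 bond order of 0.29 at the transition state and an O7-C4 bond order of 0.59. Beside them stand a C5-C4 bond order of 1.37 and a C1-O7 bond order of 1.28.

B: As a share of the full change?

A: C5-C1 stands at 70% of its change in bond order, and O7-C4 stands at 43% of its change in bond order. On average the two breaking bonds stand at 57% of their change in bond order.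

B: And the shape of the path?

A: The path runs in one stage, with a synchronicity of 0.76 at the transition state.

B: Where does that put the transition state?

A: The blind forecast that the transition state would be late does not hold: the transition state is central.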